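The hydrogen member is drawn as `[CH:6]#[N+:5][CH2-:1].C/[CH:8]=[N:3]/C>>C[C@H:8]1[CH:6]=[N:5][CH2:1][N:3]1C`, the methyl member as `C[C:6]#[N+:5][CH2-:1].C/[CH:8]=[N:3]/C>>C[C:6]1=[N:5][CH2:1][N:3](C)[C@H:8]1C`. Taken from left to right as drawn, each of the two reactions is a 1,3-dipolar cycloaddition of a nitrile ylide to an imine.

Both members take the same imine on the left-hand side, with a methyl group on C8 and another on N3, and both end on the right-hand side in one molecule with a five-membered ring. The ring runs through C8, C6, N5, C1 and N3. The left-hand side of each also holds a nitrile ylide, in which C6 is triply bonded to N5 and N5 carries the methylene carbon C1. The right-hand side has two bonds that the left-hand side lacks: C6-C8 and C1-N3. No bond is gone outright: C8-N3 drops to a single bond, and the triple bond of the ylide stands as a double bond in the ring. The one group changed sits on C6, an atom whose bonds change: the hydrogen member has a hydrogen there and the methyl member a methyl group, on the left-hand side and on the right-hand side alike.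

For both members the reaction energy is taken between the separate, relaxed molecules of the two sides, right-hand side less left-hand side; what is compared throughout is the reaction energy at B3LYP-D3(BJ)/def2-SVP in the gas phase; neither kind of energy has structures of its own: structures and harmonic frequencies are those of B3LYP-D3(BJ)/def2-SVP; two reaction energies within 1.0 kcal/mol of each other are too close to call; otherwise the more negative one is named as the lower; each free energy is that of ideal gases at 1 atm and 298.15 K; two molecules end as one in both reactions: translation and rotation are given up for vibration, a loss of entropy that the free energy counts and the electronic energy does not. For the reaction energy in electronic energy the calculation returns -59.9 kcal/mol for the hydrogen member and -61.9 kcal/mol for the methyl member: the methyl member is lower in reaction energy by 2.0 kcal/mol. In free energy the hydrogen member shows a reaction energy of -40.9 kcal/mol, the methyl member one of -42.4 kcal/mol; the methyl member's reaction energy is the lower of the two, by 1.5 kcal/mol. The difference, the methyl member's reaction energy less the hydrogen member's, is itself a reaction energy: that of a formal exchange, the methyl member's reaction run forwards and the hydrogen member's run backwards. The shifts from electronic energy to free energy are +19.0 kcal/mol (the hydrogen member) and +19.5 kcal/mol (the methyl member); the difference between the two changes by 0.5 kcal/mol, from -2.0 kcal/mol to -1.5 kcal/mol. Within the class (41 counted pairs from 41 reactions), a pair's difference changes by a median of 0.3 kcal/mol, against 19.2 kcal/mol for a reaction energy alone, both as sizes; in eight pairs out of ten the change is 0.5 kcal/mol or less; a lower member can be named in electronic energy in 35 pairs: in free energy the same member is lower in 32, the other in none, and the call is too close in 3; this pair was itself counted for the class. In the case of one more pair from this class, take the difference as it stands in electronic energy and use that value in free energy: eight pairs out of ten stay within 0.5 kcal/mol; of the 35 ranked pairs the ranking survives in 32; single reaction energies are shifted at least twice as much, 19.2 kcal/mol against 0.3 kcal/mol in the median; what is measured is the change of the kind of energy, not the error of the harmonic treatment. This pair: a change of 0.5 kcal/mol in the difference, within the 0.5 kcal/mol that covers eight pairs in ten; the ranking is the same both times: the methyl member lies lower in electronic energy and in free energy.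

How often such an estimate holds was counted on some computed cases of the class; for further cases it may hold less often.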